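Which bonds change in the step `N#C[C@@H:7]1[C:9](=O)[CH:4]=[C:6]1c1ccccc1>>N#C/[CH:7]=[C:6](/c1ccccc1)[CH:4]=[C:9]=O`, and where does this step stand in its class?

On the left, the cyano group sits on C7, which also bears one hydrogen, and the phenyl group sits on C6. C9 carries the carbonyl oxygen, and C4 bears one hydrogen. The step drawn here, read from left to right, is an electrocyclic ring opening of a cyclobutenone to a vinylketene.

The left-hand molecule is a four-membered carbocycle that holds a ketone and one ring double bond, and it is drawn as a single enantiomer. Its stereocentre is C7. The right-hand molecule is an open chain, with the phenyl ring as its one remaining ring. C9-C7, the ring bond between the carbonyl carbon and the carbon with the cyano group, breaks. No bond on the right joins two atoms that were unbonded on the left. C6-C7 rises to a double bond, and this double bond is drawn with the cyano group trans to the phenyl group. C9-C4 also rises to a double bond, while C4-C6 drops to a single bond. C9 is now the central carbon of the ketene unit, with one double bond to C4 and one to oxygen. On the right, C7 is an alkene carbon and no stereocentre.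

By reaction energy is meant the difference between the minima at the two ends of the path; electronic energies in the gas phase are used throughout; the two levels differ in how the energy is computed, not in the structures: the geometries are those of B3LYP-D3(BJ)/def2-SVP. The reaction energy of this step is -5.1 kcal/mol at B3LYP-D3(BJ)/def2-SVP, -2.9 kcal/mol at ωB97M-V/def2-TZVP: a shift of +2.2 kcal/mol. Over 127 counted steps of this class, the shift has its median at +3.3 kcal/mol; +1.9 kcal/mol to +5.0 kcal/mol holds eight of ten; this step is among those counted and lies inside that span. With a further step of this class in hand, add 3.3 kcal/mol to its reaction energy at B3LYP-D3(BJ)/def2-SVP to estimate the one at ωB97M-V/def2-TZVP, give or take 1.7 kcal/mol, that span's farthest reach from its median; it is the shift's spread that the margin measures: how near either level comes to the true value is another matter. On this step: -5.1 kcal/mol plus 3.3 kcal/mol gives -1.8 kcal/mol; the value computed at ωB97M-V/def2-TZVP is -2.9 kcal/mol; the two values lie 1.1 kcal/mol apart, inside the margin.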